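Two ortho-chlorophenyl groups sit on one ring carbon, and that carbon has a sulfur on one side and a nitrogen on the other, in the reaction as drawn: `Clc1ccccc1[C:6]1(c2ccccc2Cl)[N:1]=[N:4][CH2:5][S:8]1>>Clc1ccccc1[C-:6](c1ccccc1Cl)[S+:8]=[CH2:5].[N:1]#[N:4]`. As drawn, from left to right, this step is a loss of dinitrogen from a 2,5-dihydro-1,3,4-thiadiazole to a reactive thiocarbonyl ylide, which goes on to a thiirane in the Barton-Kellogg olefination. The starting material, `Clc1ccccc1[C:6]1(c2ccccc2Cl)[N:1]=[N:4][CH2:5][S:8]1`, is a five-membered ring of two carbons, two nitrogens and one sulfur. C6 is the quaternary ring carbon: it carries both aryl groups, and its ring neighbours are N1 and S8. Each aryl ring has its chlorine on the carbon next to the point of attachment to C6. N1 is double-bonded to N4, and neither nitrogen has a hydrogen or any group outside the ring. N4 is bonded to C5, a plain methylene carbon with two hydrogens. C5 is bonded to S8, and S8 has no group outside the ring; it links the two ring carbons. Reading across the arrow, two bonds break, C5-N4 and N1-C6, one at each end of the nitrogen pair. Each nitrogen gives up its only bond to carbon. N1-N4 rises to a triple bond, and the pair leaves as free dinitrogen, `N#N`. The five-membered ring is gone in the organic product, `[CH2:5]=[S+:8][C-:6](c1ccccc1Cl)c1ccccc1Cl`. There C5-S8 rises to a double bond, S8 now bears a formal positive charge, and C6 bears a formal negative charge between its two aryl groups. Both barriers count from the reactant at its lowest located minimum, at B3LYP-D3(BJ)/def2-SVP, with geometries and harmonic frequencies of that level, as an ideal gas at 298.15 K and 1 atm; in this class one molecule passes through the saddle point. From electronic to Gibbs free energy a barrier adds three changes: zero-point energy, thermal enthalpy, and entropy times minus the temperature. This step's barrier: 19.9 kcal/mol in electronic energy, 17.6 kcal/mol in free energy; the correction is -2.3 kcal/mol. A lone molecule gives up neither its translation nor much of its rotation on the way up, so the entropy term stays small: -0.3 kcal/mol. The median of the corrections over 36 counted steps of this class is -2.4 kcal/mol; between -3.5 kcal/mol and -1.8 kcal/mol lie four of five; the step told here lies inside that range. With 2.4 kcal/mol taken off, the electronic barrier met the barrier in free energy within 1.1 kcal/mol in at least four of five counted steps; the same serves for a further step of the class. 19.9 kcal/mol less 2.4 kcal/mol leaves 17.5 kcal/mol; computed: 17.6 kcal/mol; the gap, 0.1 kcal/mol, lies inside the margin.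

How often such an estimate holds was counted on some computed cases of the class; for further cases it may hold less often.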